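`Fc1cccc[c:2]1[S@@+:7]([CH2-:9])[CH2:4][CH3:3]`

The sulfur atom S7 of `[CH2-:9][S@@+:7]([CH2:4][CH3:3])[c:2]1ccccc1F` bears three carbon groups as drawn: a benzene ring joined through C2, a methylene carbon C9 with two hydrogens, and an ethyl group joined through C4. The formal charges stand on neighbouring atoms, plus on S7 and minus on C9. S7 is drawn as a stereocentre. The ring carries a fluorine on the carbon next to C2. C4 bears two hydrogens, and the terminal methyl carbon C3 bears three, one of them named H3. The reaction as drawn is `Fc1cccc[c:2]1[S@@+:7]([CH2-:9])[CH2:4][CH3:3]>>Fc1cccc[c:2]1[S:7][CH3:9].[CH2:4]=[CH2:3]`. The step drawn here, read from left to right, is an alpha',beta elimination of a free sulfonium ylide over five centres, the ylide carbon taking the beta hydrogen, giving an alkene and a sulfide. The five centres are C9, S7, C4, C3 and H3. H3 passes from C3 to C9: the H3-C3 bond breaks and the H3-C9 bond forms. The C4-S7 bond breaks, and C3-C4 rises to a double bond. In the sulfide `[CH3:9][S:7][c:2]1ccccc1F`, S7 is neutral and C9 is a methyl carbon. The second product, ethene `[CH2:4]=[CH2:3]`, has two hydrogens on each of C3 and C4. The class here is one where one molecule passes through the saddle point; the barriers stand above the reactant at its lowest located minimum, and B3LYP-D3(BJ)/def2-SVP, gas phase, supplied energies, geometries and harmonic frequencies. At absolute zero the vibrations still hold energy, the zero-point energy; its change up to the saddle point corrects the electronic barrier. This step's correction, -2.5 kcal/mol, is the barrier with zero-point energy, 11.9 kcal/mol, less the electronic barrier, 14.4 kcal/mol. The class is counted over 62 steps: their median correction is -2.2 kcal/mol, and four in five of them fall between -2.4 kcal/mol and -1.9 kcal/mol; the step told here lies under that range. Once 2.2 kcal/mol was taken off, the electronic barrier came within the margin, 0.3 kcal/mol, of the barrier with zero-point energy in at least four of five counted steps; estimate a further step likewise. Here: 14.4 kcal/mol less 2.2 kcal/mol leaves 12.2 kcal/mol, against 11.9 kcal/mol computed: 0.3 kcal/mol apart, inside the margin; the margin is the longer of that range's two sides from the median, so a step beyond the end nearer the median can still lie inside it. On the same geometries the more reliable ωB97M-V/def2-TZVP gives this step an electronic barrier of 22.2 kcal/mol.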